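Between `[N-:4]=[N+:9]=[O:7]` and `Fc1c(F)c(F)c([C:3]#[CH:5])c(F)c1F`, two bonds have to be made: one from O7 and one from N4, each to a carbon of the triple bond C3-C5. Nothing has to be broken as drawn: O7, N9 and N4 stay a chain, C3 stays bonded to C5, and all five atoms end up in a new ring. The two carbons are distinct, though. C3 carries the ring with five fluorines, and C5 carries a hydrogen. So the question of who bonds to whom has two possible answers, and each has to be looked at.

On the substituted carbon at oxygen path, O7-C3 and N4-C5 form: `[N-:4]=[N+:9]=[O:7].Fc1c(F)c(F)c([C:3]#[CH:5])c(F)c1F>>Fc1c(F)c(F)c(-[c:3]2[o:7][n:9][n:4][cH:5]2)c(F)c1F`. On the substituted carbon at nitrogen path the pairing is crossed, and O7-C5 and N4-C3 form: `[N-:4]=[N+:9]=[O:7].Fc1c(F)c(F)c([C:3]#[CH:5])c(F)c1F>>Fc1c(F)c(F)c(-[c:3]2[n:4][n:9][o:7][cH:5]2)c(F)c1F`. The two products hold the same atoms. They differ in the neighbour of the carbon that carries the fluorinated ring, oxygen in one and nitrogen in the other.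

A sceptic wants three things settled before saying anything about this fork. How far have the new bonds come at each transition state? How high is each barrier above the shared starting molecules? And does anything at the transition states tell the two paths apart?

In the calculation, the reacting atoms form a ring of five atoms at the transition state on each path. A measure has to be fixed before any bond is judged: charges are IAO charges and bond orders are Wiberg bond orders in the IAO basis, at B3LYP-D3(BJ)/def2-SVP. Now take the pairing with oxygen on the substituted carbon. O7-C3 has made 20% of its change in bond order at the transition state of the substituted carbon at oxygen path, and N4-C5 has made 33% of its change in bond order. Then the crossed pairing: O7-C5 has made 27% of its change in bond order at the transition state of the substituted carbon at nitrogen path, and N4-C3 has made 28% of its change in bond order. Is either of these two bonds ahead of the other on this path? At the transition state of the substituted carbon at nitrogen path, N4-C3 and O7-C5 are about equally far along. And where do the saddle points stand along their paths? The transition state is early in both paths.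

Bond progress is one thing and height another. The next thing to know is an energy, and its terms come with it: energies are given in electronic energy at ωB97M-V/def2-TZVP//B3LYP-D3(BJ)/def2-SVP in the gas phase and a barrier is counted from the separated molecules, unless something else is named. Both paths start from the same pair of molecules, and the barrier in electronic energy above the separated molecules at ωB97M-V/def2-TZVP//B3LYP-D3(BJ)/def2-SVP in the gas phase on the substituted carbon at nitrogen path, 29.7 kcal/mol, and that on the substituted carbon at oxygen path, 29.4 kcal/mol, are about the same. Is the gap between them one to build on? The barrier in electronic energy above the separated molecules at ωB97M-V/def2-TZVP//B3LYP-D3(BJ)/def2-SVP in the gas phase of the substituted carbon at oxygen path and that of the substituted carbon at nitrogen path lie 0.3 kcal/mol apart, which counts as about the same. Can either path be named over the other? The substituted carbon at oxygen path and the substituted carbon at nitrogen path lie too close to name a winner.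

What of the two rings at the end of the paths? For these products, the reaction energy in electronic energy between the separate, relaxed molecules of the two sides at ωB97M-V/def2-TZVP//B3LYP-D3(BJ)/def2-SVP in the gas phase on the substituted carbon at nitrogen path, -43.6 kcal/mol, and that on the substituted carbon at oxygen path, -43.4 kcal/mol, are about the same.

That leaves the transition states themselves, and the question of whether charge tells them apart. At the oxygen end of the chain, the charge on O7 at the transition state of the substituted carbon at nitrogen path, -0.25 e, is more positive than that at the transition state of the substituted carbon at oxygen path, -0.28 e. At the nitrogen end, the charge on N4 at the transition state of the substituted carbon at nitrogen path, -0.13 e, and that at the transition state of the substituted carbon at oxygen path, -0.14 e, are about the same. The carbons need the same check. One optimised structure has C3 with a charge of 0.01 e at the transition state of the substituted carbon at oxygen path beside C5 with a charge of -0.16 e. The other has C3 with a charge of -0.04 e at the transition state of the substituted carbon at nitrogen path beside C5 with a charge of -0.12 e.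

The last question is how the two barriers look from the method that supplied the geometries. There, the barrier in electronic energy above the separated molecules at B3LYP-D3(BJ)/def2-SVP in the gas phase on the substituted carbon at nitrogen path, 25.2 kcal/mol, is higher than that on the substituted carbon at oxygen path, 23.6 kcal/mol.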